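Each nitrogen of the carbodiimide `CN=[C:7]=[N:3]C` carries one methyl group, and its central carbon C7 is joined by double bonds to N3 and to the second nitrogen, with no further substituent. In the acid `FC(F)(F)c1cccc([C:5](=[O:4])[OH:6])c1`, the carboxyl carbon C5 is bonded to three neighbours: O4 by a double bond, O6 by a single bond, and a benzene ring. O6 bears H6, the acidic hydrogen, and the trifluoromethyl group stands on the benzene ring meta to C5. The reaction as drawn is `CN=[C:7]=[N:3]C.FC(F)(F)c1cccc([C:5](=[O:4])[OH:6])c1>>C/N=[C:7](/[NH:3]C)[O:4][C:5](c1cccc(C(F)(F)F)c1)=[O:6]`. The step drawn here, read from left to right, is an addition of a carboxylic acid to a carbodiimide over a ring of six, giving the O-acylisourea. The product `C/N=[C:7](/[NH:3]C)[O:4][C:5](c1cccc(C(F)(F)F)c1)=[O:6]` is one molecule that holds all the atoms of both reactants. H6 passes from O6 to N3: O6-H6 breaks and N3-H6 forms. C7-O4 is the new bond between the two reactants, and it joins the carbodiimide carbon to the oxygen drawn as the carbonyl oxygen of the acid. In the drawing, N3-C7 drops to a single bond, O4-C5 drops to a single bond, and C5-O6 rises to a double bond. On the product side, C7 bears three heteroatoms: O4, N3 and the second nitrogen, which is doubly bonded to C7. N3 is an amine-type nitrogen with C7, the former H6 and a methyl group as its neighbours. O4 bridges C7 and C5, and C5 bears the benzene ring and the doubly bonded O6. Electronic energies in the gas phase are used throughout; by reaction energy is meant the difference between the separate, relaxed molecules of the two sides; the geometries come from B3LYP-D3(BJ)/def2-SVP and stay the same at both levels. For this step the calculation gives a reaction energy of -15.4 kcal/mol at B3LYP/def2-SVP and of -20.9 kcal/mol at B3LYP-D3(BJ)/def2-SVP; that is a shift of -5.5 kcal/mol. For this class (49 counted steps), the median shift is -5.4 kcal/mol and eight of ten fall between -6.6 kcal/mol and -4.8 kcal/mol; among those counted, this step lies inside that span. With a further step of this class in hand, its reaction energy at B3LYP/def2-SVP less 5.4 kcal/mol stands for the one at B3LYP-D3(BJ)/def2-SVP, allowing 1.2 kcal/mol, as far as that span reaches from the median; the margin tells how well the one level can stand in for the other in this class, not how accurate either is. Worked on this step, -15.4 kcal/mol less 5.4 kcal/mol makes -20.8 kcal/mol, against -20.9 kcal/mol at B3LYP-D3(BJ)/def2-SVP, 0.1 kcal/mol away, inside the margin.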